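What is going on in this acylsilane step, and how far can I carry its computed numbers over to another step of the same class?

Start with what sits at the reacting atoms as drawn, `N#Cc1ccc([C:5](=[O:7])[SiH3:4])cc1>>N#Cc1ccc([C:5][O:7][SiH3:4])cc1`: on the left, C5 is a carbonyl carbon, double-bonded to O7 and single-bonded to both Si4 and a benzene ring, and that ring carries a cyano group para to C5.

The step drawn here, read from left to right, is a 1,2-shift of silicon from carbon to oxygen in an acylsilane.

Take the left side first. Si4 bears three hydrogens, and C5 is its one other partner. O7 is bound to C5 alone. The molecule on the right is an isomer of the one on the left, with the same atoms joined differently. Si4-O7 is the new bond, and Si4-C5 is lost. C5-O7 drops to a single bond, and O7 now links C5 to Si4. On the right, C5 is a carbene carbon: it has two bonds, one to the ring and one to O7, and it bears no hydrogen. Neither side is drawn with a formal charge.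

The two levels differ in how the energy is computed, not in the structures: the geometries are those of B3LYP-D3(BJ)/def2-SVP; all energies are electronic energies in the gas phase; by reaction energy is meant the difference between the reactant and the product, each at its lowest located minimum. For this step the calculation gives a reaction energy of 32.7 kcal/mol at B3LYP-D3(BJ)/def2-SVP and of 26.3 kcal/mol at ωB97M-V/def2-TZVP; the shift is -6.4 kcal/mol. For this class (105 counted steps), the median shift is -6.6 kcal/mol, with eight of ten between -6.9 kcal/mol and -6.3 kcal/mol; among those counted, this step lies inside that span. As to a further step of the class, the estimate of the reaction energy at ωB97M-V/def2-TZVP is the value at B3LYP-D3(BJ)/def2-SVP less 6.6 kcal/mol; 0.3 kcal/mol is the margin (how far that span reaches from its median); that margin is on the change of level alone. On this step: 32.7 kcal/mol less 6.6 kcal/mol gives 26.1 kcal/mol; the value computed at ωB97M-V/def2-TZVP is 26.3 kcal/mol, 0.2 kcal/mol away, inside the margin.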